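Read from the structures as drawn, `CC(=O)[C:6]#[N+:4][O-:8].COC[C:5](C(F)F)=[O:9]>>COC[C@:5]1(C(F)F)[O:8][N:4]=[C:6](C(C)=O)[O:9]1` places an acetyl group directly on C6, the carbon end of the nitrile oxide `CC(=O)C#[N+][O-]`, and two different groups on C5, the carbonyl carbon of the ketone `COCC(=O)C(F)F`: a methoxymethyl group and a difluoromethyl group.

The step drawn here, read from left to right, is a 1,3-dipolar cycloaddition of a nitrile oxide to a carbonyl group.

In the nitrile oxide, C6 is joined to N4 by a triple bond, N4 carries a formal positive charge, and O8, the oxygen on N4, carries a formal negative charge. The three atoms C6, N4 and O8 are the reacting part of this molecule, while the acetyl group on C6 passes into the product intact. In the ketone, the reacting part is the double bond between C5 and O9. The two fluorine atoms stand on the carbon attached to C5, and the methoxy oxygen is separated from C5 by a methylene carbon, so the atoms of these two groups stay outside the reacting set.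

Two bonds form. C6-O9 joins the carbonyl oxygen of the ketone to the carbon end of the nitrile oxide, and O8-C5 joins the oxygen end of the nitrile oxide to the carbonyl carbon. C6-N4, a triple bond as drawn in the reactant, is a double bond in the product, and O9-C5 drops to a single bond. At the saddle point the reacting atoms form a ring of five atoms.

The product `COC[C@:5]1(C(F)F)[O:8][N:4]=[C:6](C(C)=O)[O:9]1` holds a new five-membered ring, running C5, O8, N4, C6, O9 and back to C5, and it carries no formal charges. C5 now bears O8, O9, the methoxymethyl group and the difluoromethyl group, and it is drawn with a defined configuration. C6 bears O9, the acetyl group and the double bond to N4.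

Electronic energies in the gas phase, barriers from the separated molecules; both levels on geometries from B3LYP-D3(BJ)/def2-SVP. This step's barrier is 6.0 kcal/mol at B3LYP-D3(BJ)/def2-SVP and 9.0 kcal/mol at ωB97M-V/def2-TZVP: it moves by +3.0 kcal/mol. That move has a median of +2.2 kcal/mol in its class (47 steps computed alike) and runs from +1.5 kcal/mol to +3.0 kcal/mol in eight of ten: this step lies at the upper edge of that span. For a next step of this class computed alike: add the class's median to the barrier at B3LYP-D3(BJ)/def2-SVP and allow for 0.8 kcal/mol: in eight of ten or more of these steps the sum lay that near the barrier at ωB97M-V/def2-TZVP. For this step the sum is 8.2 kcal/mol and the barrier at ωB97M-V/def2-TZVP 9.0 kcal/mol: 0.8 kcal/mol apart, within the allowance; with nothing added the two barriers lie 3.0 kcal/mol apart; this step is itself among the 47 steps counted.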